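Which groups sit on or next to the reacting atoms can be read from the drawing: `C[CH2:5][OH:6].NC=[C:4]=[NH:7]>>C[CH:5]=[O:6].N/C=[CH:4]/[NH2:7]`.

This step is classed by the bonds that change in it: a carbon-hydrogen bond forms, a hydrogen-nitrogen bond forms, a carbon-hydrogen bond breaks, a hydrogen-oxygen bond breaks, a carbon-oxygen single bond becomes a double bond and a carbon-nitrogen double bond becomes a single bond; the other members are steps that start from two molecules, taken from a public data set and computed anew, that share this pattern. For the class it counts which bonds change and which of them share an atom, nothing else in the molecules; no member has more than 8 non-hydrogen atoms.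

What does the hydrogen-giving molecule bring? It is ethanol, `C[CH2:5][OH:6]`. C5 bears a methyl group, H5 and one further hydrogen, and it is joined to O6, which bears H6. The two hydrogens that react sit on neighbouring atoms.

What does the other molecule bring? It is a ketenimine, `[NH:7]=[C:4]=CN`. C4 carries no hydrogen: it stands between N7 and a carbon that bears an amino group and one hydrogen. N7 bears one hydrogen. The two atoms that take up hydrogen are neighbours as well. No formal charge stands on any atom of either molecule.

Where does each hydrogen go? C5-H5 breaks and H5-C4 forms. O6-H6 breaks and H6-N7 forms. C5-O6 rises to a double bond, and N7-C4 drops to a single bond. At the saddle point the reacting atoms C5, H5, C4, N7, H6 and O6 form a ring of six atoms.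

What comes out? Ethanol has become acetaldehyde, `C[CH:5]=[O:6]`, with a carbonyl group at C5 and O6. The ketenimine has become a diaminoethene, `N/C=[CH:4]/[NH2:7]`, in which C4 now bears the former H5 and N7 is an amino group that bears the former H6.

Both barriers are electronic energies in the gas phase, counted from the separated molecules, on geometries from B3LYP-D3(BJ)/def2-SVP.

Between M06-2X/def2-TZVP and ωB97M-V/def2-TZVP this step's barrier moves by +0.5 kcal/mol: from 26.3 kcal/mol to 26.8 kcal/mol. Eight of ten of the 31 steps of its class computed alike show a move between -1.0 kcal/mol and +0.5 kcal/mol, with a median of 0.0 kcal/mol: this step lies at the upper edge of that span. In the median the class hardly moves, by 0.0 kcal/mol: what matters is the allowance; the barrier at ωB97M-V/def2-TZVP of a next step computed alike is estimated by its barrier at M06-2X/def2-TZVP with the class's median added, give or take 1.0 kcal/mol: the sum lay that near in eight of ten or more of the steps counted. If nothing is added, this step's barrier at M06-2X/def2-TZVP is 0.5 kcal/mol off the one at ωB97M-V/def2-TZVP; the sum with the median, 26.3 kcal/mol, is 0.5 kcal/mol off, within the allowance. This step is one of the 31 steps counted.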